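The forecaster began by asking what has moved between the two drawn structures. These are the two ends of the step: `[H]/N=[C:3](\[C:4](=O)O)[C:9](C(C)C)=[CH2:6]>>CC(C)[C:9]([CH2:6][C:4](=O)O)=[C:3]=N`. On the left, the carboxyl carbon C4 is bonded to the imine carbon C3. C3 is joined to C9, and C9 bears the isopropyl group and a double bond to the methylene end C6. On the right, C4 is bonded to C6, while C9 and C3 are joined by a double bond and C3 is also doubly bonded to nitrogen. So C4-C6 forms, C4-C3 breaks, C3-C9 rises to a double bond and C9-C6 drops to a single bond.

The forecaster concluded that a carboxyl group was shifting in concert from one end of a three-carbon unit to the other. The forecaster pictured C4 bonded in part to both C3 and C6 at once, in a bridged and roughly symmetric arrangement. The forecaster argued that such a shift should be intrinsically hard, since a migrating carbon could not overlap well with both ends at once. Both partial bonds would then stay stretched, and the barrier would have to pay for that poor overlap. The carboxyl group was thought to ease the bridged geometry somewhat. Its carbonyl should take up electron density, and its hydroxyl oxygen should donate some back. The forecaster judged that the step would cost energy overall, since the product would lose the conjugation of imine, alkene and carboxyl. That cost should pull the transition state a little toward the product in bonding terms. C4-C6 should therefore be slightly shorter than C4-C3, though the two lengths should stay close. The forecaster concluded that the transition state would be central overall.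

What has to be known now is what the bridged arrangement costs. One convention comes with every figure here: barriers are counted from the minimum at the reactant end of the path; unless something else is named they are given in electronic energy, in the gas phase, at ωB97M-V/def2-TZVP//B3LYP-D3(BJ)/def2-SVP. For this migration the calculation gives a barrier in electronic energy above the minimum at the reactant end of the path at ωB97M-V/def2-TZVP//B3LYP-D3(BJ)/def2-SVP in the gas phase that comes to 86.1 kcal/mol. The blind forecast of 38.0 kcal/mol for the barrier in electronic energy above the minimum at the reactant end of the path at ωB97M-V/def2-TZVP//B3LYP-D3(BJ)/def2-SVP in the gas phase was 48.1 kcal/mol too low.

And how do the two ends of the step compare? The balance of the step is a reaction energy of 3.0 kcal/mol in electronic energy between the minima at the two ends of the path at ωB97M-V/def2-TZVP//B3LYP-D3(BJ)/def2-SVP in the gas phase.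

An energy says nothing yet about the shape of the saddle point, so the partial bonds need looking at one by one. How stretched is the bond being lost? It appears as C4-C3 measuring 1.53 Å at the reactant end of the path, and then as C4-C3 measuring 1.73 Å at the transition state. The forecast of 2.20 Å for C4-C3 was 0.47 Å too long.

Then the new bond: the optimised structures have C4-C6 measuring 1.52 Å at the product end of the path and C4-C6 measuring 1.81 Å at the transition state. The forecast of 2.12 Å for C4-C6 was 0.31 Å too long. Set side by side, C4-C6 at the transition state, 1.81 Å, is longer than C4-C3, 1.73 Å. The forecast that C4-C6 would be the shorter of the two does not hold.

A distance alone leaves open how much bonding each partial bond carries, and that needs a measure of its own. Here by bond order is meant the Wiberg bond order in the IAO basis, by charge the IAO charge, at B3LYP-D3(BJ)/def2-SVP. The migrating carbon's two partial bonds show C4-C6 with a bond order of 0.58 at the transition state and C4-C3 with a bond order of 0.58. The bonds of the three-carbon frame show C3-C9 with a bond order of 1.15 and C9-C6 with a bond order of 1.17.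

What happens to the charge on the three carbons involved? The path opens with C4 with a charge of 0.49 e at the reactant end of the path, C3 with a charge of 0.11 e and C6 with a charge of -0.27 e. The saddle point has C4 with a charge of 0.49 e at the transition state, C3 with a charge of 0.12 e and C6 with a charge of -0.36 e.

How far has each bond travelled by then? C4-C6 stands at 61% of its change in bond order, and C4-C3 stands at 38% of its change in bond order. C4-C6 is further along than C4-C3 at the transition state. The two forming and breaking bonds have made 49% of their change in bond order on average at the transition state. Is there any intermediate stop on the way? Along the path the bonds change in one stage.

Finally, the position of the saddle point on the path: the blind forecast that the transition state would be central holds: the transition state is central.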